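A: The forecaster could see the drawn structures, the list of bonds that change, the level and the medium. It saw no number of the calculation.

B: What do the structures show?

A: The reactant is the five-membered ring `O=[C:8]1[NH:9][CH2:1][CH2:3][CH2:6]1`. The products are `[H]/[N:9]=[CH:1]/[CH3:3]` and `O=[C:8]=[CH2:6]`. C8-N9 breaks, C6-C3 breaks, C1-H1 breaks and C3-H1 forms. In the drawings C1-N9 rises to a double bond, and so does C8-C6.

B: How did the reasoning go toward the barrier?

A: The forecaster reasoned that H1 would have to bridge two neighbouring carbons. It thought that nothing in the ring would ease the cost. In the forecaster's view the nitrogen lone pair was tied up with the carbonyl group and would resist the loss of the amide bond. The forecaster argued that the two new double bonds would pay back only near the product side. It therefore expected a very costly step.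

B: And the look of the transition state?

A: The forecaster assumed that the products would be much higher in energy than the ring, so it expected a late transition state. The forecaster pictured the hydrogen sitting between its two carbons, and it guessed the hydrogen would stay slightly closer to C1.

B: Then the geometry. Where does H1 sit at the saddle point?

A: The calculation gives C1-H1 measuring 1.40 Å at the transition state, beside C3-H1 measuring 1.42 Å. For the ring bonds it gives C8-N9 measuring 1.61 Å and C6-C3 measuring 2.50 Å.

B: Against which lengths in the reactant?

A: There the calculation gives C8-N9 measuring 1.38 Å in the reactant as the data set optimised it and C6-C3 measuring 1.54 Å.

B: Lengths alone do not tell how far a bond has changed. What do you use for that?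

A: Bond orders; the bond orders are of Wiberg's kind, in the IAO basis and the charges are IAO charges, at B3LYP-D3(BJ)/def2-SVP on the data set's geometries. On the two ring bonds: C6-C3 has made 76% of its change in bond order at the transition state, and C8-N9 has made 38% of its change in bond order. On the two bonds to hydrogen: C1-H1 has made 56% of its change in bond order, and C3-H1 has made 42% of its change in bond order.

B: And the average?

A: By the calculation, the four forming and breaking bonds have made 53% of their change in bond order on average.

B: What about the two bonds drawn as double in the products?

A: The calculation gives a bond order of 1.34 for C1-N9 at the transition state and a bond order of 1.36 for C8-C6.

B: Does any atom change its charge?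

A: The calculation gives C6 with a charge of -0.30 e in the reactant as the data set optimised it, and then C6 with a charge of -0.55 e at the transition state.

B: Now the energies. By which convention?

A: Here barriers are counted from the reactant as the data set optimised it; unless something else is named they are given in enthalpy, in the gas phase, at B97-D3/def2-mSVP. The energies at B97-D3/def2-mSVP are those of the data set of Grambow, Pattanaik and Green; the set checked that the motion of the imaginary mode fits the bonds that change and reports no path followed down from the saddle point; bond orders, charges and any energy named at B3LYP-D3(BJ)/def2-SVP are ours, on the data set's geometries.

B: How high is the barrier?

A: The calculation gives a 102.4 kcal/mol barrier in enthalpy at B97-D3/def2-mSVP in the gas phase (above the reactant as the data set optimised it).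

B: And the two sides against each other?

A: The calculation gives a reaction energy of 39.7 kcal/mol in enthalpy at B97-D3/def2-mSVP in the gas phase (between the two sides as the data set optimised them). For the back reaction it gives a reverse barrier of 62.8 kcal/mol in enthalpy at B97-D3/def2-mSVP in the gas phase (above the products as the data set optimised them together, as one complex).

B: Then the verdicts, one at a time. The barrier?

A: On the barrier, the blind forecast of 85.0 kcal/mol for the barrier in enthalpy at B97-D3/def2-mSVP in the gas phase (above the reactant as the data set optimised it) came out 17.4 kcal/mol too low.

B: The position of the transition state?

A: On that point, the blind forecast that the transition state would be late does not hold: this is a central transition state.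

B: The two lengths to hydrogen?

A: For the forming bond, the blind forecast of 1.40 Å for C3-H1 at the transition state came out 0.02 Å too short, which counts as a hit. For the breaking bond, the forecast of 1.35 Å for C1-H1 came out 0.05 Å too short, which counts as a hit.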